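In the step `C/C(C(F)F)=[C:3]1/[CH2:1][C:4](=O)[O:5]1>>CC(C(F)F)=[C:3]=[O:5].O=[C:4]=[CH2:1]`, a methyl group and a difluoromethyl group sit on the alkylidene carbon, the atom joined to C3 by a double bond. As drawn, from left to right, this step is a [2+2] cycloreversion of a 4-alkylidene beta-lactone to two ketenes. The reactant is a single molecule with a four-membered ring that holds three carbons and one oxygen. C3 is the ring carbon that bears the alkylidene carbon, and it is singly bonded to both C1 and O5. C1 is a methylene carbon lying between C3 and C4. C4 carries a carbonyl oxygen and is joined to the ring oxygen O5, the two making up the ester group of the lactone. On the product side stand two separate molecules. One is the disubstituted ketene `CC(C(F)F)=[C:3]=[O:5]`, in which C3 is the central carbon, double-bonded to O5 on one side and to the alkylidene carbon on the other. The other is the unsubstituted ketene `O=[C:4]=[CH2:1]`, in which C4 is the central carbon, double-bonded to the methylene carbon C1 and to the carbonyl oxygen. Two bonds break, C1-C3 and C4-O5. No bond joins a new pair of atoms on the product side: C1-C4 rises to a double bond, and O5-C3 rises to a double bond. Electronic energies in the gas phase are used throughout; by reaction energy is meant the difference between the separate, relaxed molecules of the two sides; both levels are run on one set of geometries, from B3LYP-D3(BJ)/def2-SVP. This step's reaction energy reads 30.4 kcal/mol at B3LYP-D3(BJ)/def2-SVP and 23.6 kcal/mol at B3LYP-D3(BJ)/def2-TZVP; the shift is -6.8 kcal/mol. In this class, with 54 steps counted, the same change of level shifts the reaction energy by -6.3 kcal/mol in the median, by -7.4 kcal/mol to -6.0 kcal/mol in eight of ten; this step is among those counted and lies inside that span. With a further step of this class in hand, take 6.3 kcal/mol off the value at B3LYP-D3(BJ)/def2-SVP, and the result estimates that step's reaction energy at B3LYP-D3(BJ)/def2-TZVP; 1.1 kcal/mol is the margin, as far as that span reaches from the median; the margin tells how well the one level can stand in for the other in this class, not how accurate either is. Worked on this step, 30.4 kcal/mol less 6.3 kcal/mol makes 24.1 kcal/mol, against 23.6 kcal/mol at B3LYP-D3(BJ)/def2-TZVP; the two values lie 0.5 kcal/mol apart, inside the margin. B3LYP-D3(BJ)/def2-TZVP puts this step's reaction energy too low: on the same geometries ωB97M-V/def2-TZVP gives +30.0 kcal/mol.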